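Start with the drawing: `CC(C)O[C:2]1=[CH:3][CH:6]=[CH:8][C@@:4]1(C)[CH:1]=O>>CC(C)O[C:2]1=[C:4](C)[C@H:8]([CH:1]=O)[CH:6]=[CH:3]1`. On the left, C4 is a ring carbon with no hydrogen: it carries a methyl group and the formyl carbon C1. One ring neighbour of C4, C2, carries the isopropoxy group, and the other, C8, carries a hydrogen. The ring has five carbons and two double bonds. Reading across, C1-C4 breaks and C1-C8 forms, so the formyl group moves to C8 and the methyl group stays on C4. C4-C2 rises to a double bond, C6-C3 rises to a double bond, C8-C6 drops to a single bond and C3-C2 drops to a single bond.

As drawn, from left to right, this step is a [1,5]-sigmatropic shift of an acyl group around a cyclopentadiene ring.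

The forecaster reasoned that a formyl group should migrate readily, because its carbon could sit bridged over the ring and take electron density from the diene. It reasoned that the isopropoxy group on C2 would make that donation more effective and would ease the step further. The forecaster judged the product to have the more substituted diene, with both the isopropoxy group and the methyl group on the C2-C4 double bond. It expected the formyl group to be better placed on a tertiary carbon than on a quaternary one. The forecaster concluded that the step should run mildly downhill.

Now for the climb. Unless something else is named, an energy here is an electronic energy at ωB97M-V/def2-TZVP on geometries from B3LYP-D3(BJ)/def2-SVP in the gas phase and a barrier is counted from the reactant at its lowest located minimum. The step has to clear a 25.6 kcal/mol barrier in electronic energy above the reactant at its lowest located minimum at ωB97M-V/def2-TZVP//B3LYP-D3(BJ)/def2-SVP in the gas phase. The blind forecast of 22.0 kcal/mol for the barrier in electronic energy above the reactant at its lowest located minimum at ωB97M-V/def2-TZVP//B3LYP-D3(BJ)/def2-SVP in the gas phase was 3.6 kcal/mol too low.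

A second starting point is the structure from which the path itself sets out. That count gives a 25.6 kcal/mol barrier in electronic energy above the minimum at the reactant end of the path at ωB97M-V/def2-TZVP//B3LYP-D3(BJ)/def2-SVP in the gas phase.

Next, the choice of method. Level after level on the same structures (the saddle point and the minima on both sides, from B3LYP-D3(BJ)/def2-SVP), the barrier in electronic energy above the reactant at its lowest located minimum in the gas phase reads 22.5 kcal/mol at B3LYP-D3(BJ)/def2-SVP, 24.2 kcal/mol at M06-2X/6-311+G(d,p), 20.2 kcal/mol at PBE0-D3(BJ)/def2-SVP and 25.6 kcal/mol at ωB97M-V/def2-TZVP. The gaps between those numbers are worth writing down. Set against B3LYP-D3(BJ)/def2-SVP, M06-2X/6-311+G(d,p)//B3LYP-D3(BJ)/def2-SVP raises the barrier, counted from the reactant at its lowest located minimum, by 1.7 kcal/mol; both barriers are in electronic energy in the gas phase. Set against B3LYP-D3(BJ)/def2-SVP, PBE0-D3(BJ)/def2-SVP//B3LYP-D3(BJ)/def2-SVP lowers the barrier, counted from the reactant at its lowest located minimum, by 2.3 kcal/mol; both barriers are in electronic energy in the gas phase.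

Last comes the solvent. For toluene, going from the gas phase to a conductor-like polarizable continuum model of toluene at B3LYP-D3(BJ)/def2-SVP, in electronic energy, moves the barrier, counted from the reactant at its lowest located minimum, by 0.3 kcal/mol: the two values count as about the same, and going from the gas phase to the SMD (solvation model based on density) continuum model of toluene at B3LYP-D3(BJ)/def2-SVP, in electronic energy, moves the barrier, counted from the reactant at its lowest located minimum, by 0.5 kcal/mol: the two values count as about the same. For acetonitrile, going from the gas phase to a conductor-like polarizable continuum model of acetonitrile at B3LYP-D3(BJ)/def2-SVP, in electronic energy, moves the barrier, counted from the reactant at its lowest located minimum, by 0.6 kcal/mol: the two values count as about the same, and going from the gas phase to the SMD (solvation model based on density) continuum model of acetonitrile at B3LYP-D3(BJ)/def2-SVP, in electronic energy, moves the barrier, counted from the reactant at its lowest located minimum, by 0.7 kcal/mol: the two values count as about the same.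

That leaves where the step ends up. The path closes with a reaction energy that comes to 1.6 kcal/mol in electronic energy between the minima at the two ends of the path at ωB97M-V/def2-TZVP//B3LYP-D3(BJ)/def2-SVP in the gas phase. The calculation also shows a reaction energy that comes to 1.6 kcal/mol in electronic energy between the minima at the two ends of the path at B3LYP-D3(BJ)/def2-SVP in the gas phase. The step further has a reaction energy that comes to -1.0 kcal/mol in electronic energy between the reactant and the product, each at its lowest located minimum at ωB97M-V/def2-TZVP//B3LYP-D3(BJ)/def2-SVP in the gas phase. The blind forecast of -4.0 kcal/mol for the reaction energy in electronic energy between the reactant and the product, each at its lowest located minimum at ωB97M-V/def2-TZVP//B3LYP-D3(BJ)/def2-SVP in the gas phase was 3.0 kcal/mol too low.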